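`CC/[N:1]=[C:8](\C)[N:3](C1CC1)[C:2](C)=O>>CC[N:1](/[C:8](C)=[N:3]/C1CC1)[C:2](C)=O`

`CC/[N:1]=[C:8](\C)[N:3](c1ccoc1)[C:2](C)=O>>CC[N:1](/[C:8](C)=[N:3]/c1ccoc1)[C:2](C)=O`

As drawn, from left to right, either reaction is a 1,3-shift of an acyl group between the two nitrogens of an amidine.

The single change between the two structures is the group on N3: a three-membered carbon ring in the cyclopropyl member, a five-membered furan ring in the 3-furyl member. Everything else in the two reactants is drawn alike. C8 carries a methyl group, a double bond to N1 and a single bond to N3. N1 carries an ethyl group. N3 carries the varied group and an acetyl group, attached through its carbonyl carbon C2. In both members, the C2-N1 bond forms and the C2-N3 bond breaks, so the acetyl group passes from N3 to N1. In the same step, N3-C8 rises to a double bond and C8-N1 drops to a single bond. The varied group sits directly on N3, one of the two nitrogens whose bond to C2 changes, and its own bond to N3 stays intact. The bonds inside each ring stay as drawn. In each product, N1 bears the ethyl and acetyl groups, C8 keeps its methyl group, and N3, now doubly bonded to C8, bears the varied group.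

The energies in both media rest on the geometries optimised in the gas phase; all barriers here are electronic energies from one level, B3LYP-D3(BJ)/def2-SVP; at 1.0 kcal/mol or less a gap counts as too close to call; a barrier means, for both members, the height above the reactant at its lowest located minimum.

The cyclopropyl member's barrier stands at 29.9 kcal/mol and the 3-furyl member's at 25.1 kcal/mol in the gas phase: the two lie 4.8 kcal/mol apart, and the 3-furyl member has the lower barrier.

In a conductor-like polarizable continuum model of toluene, the cyclopropyl member has a barrier of 28.6 kcal/mol and the 3-furyl member one of 24.0 kcal/mol, a gap of 4.6 kcal/mol with the 3-furyl member as the lower.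

Going from the gas phase to the conductor-like model of toluene, the barrier of the cyclopropyl member moves by -1.3 kcal/mol, that of the 3-furyl member by -1.1 kcal/mol; with its sign, as the 3-furyl member's barrier less the cyclopropyl member's, the gap reads -4.8 kcal/mol and then -4.6 kcal/mol: a move of 0.2 kcal/mol.

For the 71 pairs counted in this class, which 64 reactions make up, a single barrier moves by a median of 1.1 kcal/mol, the gap of a pair by a median of 0.7 kcal/mol, signs left aside; eight of ten gaps keep within 1.0 kcal/mol; 50 of the pairs have a gap that is called in the gas phase: in the conductor-like model of toluene the order is kept in 42 of these, turned round in none and too close to call in 8; this pair is one of those counted.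

Turning to a further pair of the class, the estimate of the gap in the conductor-like model of toluene is the gap in the gas phase, to within 1.0 kcal/mol in eight cases of ten; a single barrier moves further, though by less than twice as much: 1.1 kcal/mol in the median against 0.7 kcal/mol; how true the continuum model is lies outside these numbers.

Worked on this pair: a move of 0.2 kcal/mol, within the 1.0 kcal/mol that eight of ten keep; and the order stands: the lower barrier is the 3-furyl member's in the gas phase and in the conductor-like model of toluene.

How often such an estimate holds was counted on some computed cases of the class; for further cases it may hold less often.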